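The forecaster could see the drawn structures and the bonds that change; it could see no number of the calculation. The step on the page is `c1cc(O)cc2c1cc(-[c:6]1[cH:10][cH:1][c:9]([O:4][CH2:12][CH:7]=[CH2:13])[cH:3][c:8]1C)s2>>c12c(cc(s1)[C:6]1=[C:8]([C@H:3]([CH2:13][CH:7]=[CH2:12])[C:9](=[O:4])[CH:1]=[CH:10]1)C)ccc(O)c2`.

The drawing shows the Claisen rearrangement of an allyl aryl ether.

What do the structures say? In the reactant the ring carbon C9 carries O4, and O4 carries the allyl chain through C12. That chain runs on through C7 to C13, with the double bond between C7 and C13. C3 is a ring neighbour of C9 and bears a hydrogen. As drawn, C13-C3 forms and C12-O4 breaks. In the product C3 carries the chain through C13, C13-C7 is a single bond and C7-C12 is a double bond. O4-C9 is a double bond there, and C6-C8 and C1-C10 are the double bonds of the ring. C9-C3, C8-C3, C9-C1 and C10-C6 are single bonds in the product.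

What barrier should such a step have? The forecaster reasoned that the ring would stop being aromatic, and that the product would be the keto tautomer. The forecaster judged that this loss should weigh heavily on the barrier. The forecaster reasoned that the methyl group on C8 would add a penalty beside C3. It was thought that the benzothiophene on C6 should conjugate with the developing dienone and lower the barrier slightly. The forecaster concluded that these two effects should roughly offset each other.

And what should the transition state look like? The forecaster pictured a somewhat dissociative structure. The forecaster assumed that bond breaking would run ahead of bond making. The forecaster reasoned that the loss of the aromatic ring would make the transition state late, so C12-O4 should be strongly stretched. C13-C3 should be long at the saddle point, and the methyl group beside C3 might keep it slightly long.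

Now the calculation. A neural network potential named OrbMol v2 yielded both geometries and energies. The measure is gas-phase electronic energy, from the reactant-side minimum, unless noted.

What is the barrier? The calculation shows a 38.2 kcal/mol barrier. The blind forecast of 36.0 kcal/mol for the barrier came out 2.2 kcal/mol too low. The step as a whole carries a 9.6 kcal/mol reaction energy, between the minima at either end. The barrier is that of one starting conformer.

Next comes the electronic picture of the saddle point. GFN2-xTB yielded the Wiberg bond orders. The two bonds drawn as forming and breaking show a bond order of 0.36 for C13-C3 in the transition state and a bond order of 0.35 for C12-O4. In the allyl chain the saddle point has a bond order of 1.46 for C7-C12 and a bond order of 1.46 for C13-C7. The bond from the ring to oxygen shows a bond order of 1.41 for O4-C9. Among the ring bonds stand a bond order of 1.61 for C1-C10 and a bond order of 1.51 for C6-C8. Three further ring bonds show a bond order of 1.20 for C9-C3, a bond order of 1.24 for C8-C3 and a bond order of 1.19 for C9-C1. The ring is complete with a bond order of 1.24 for C10-C6.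

How long are the two bonds that change as drawn? The carbon-oxygen bond shows a C12-O4 distance of 1.42 Å at the path's reactant end and C12-O4 at 2.03 Å in the transition state. The guess of 2.12 Å for C12-O4 proved 0.09 Å too long.

The new carbon-carbon bond shows a C13-C3 separation of 1.56 Å at the path's product end and C13-C3 at 2.13 Å at the transition state. The guess of 2.32 Å for C13-C3 turned out 0.19 Å too long. The potential aims to copy ωB97M-V in def2-TZVPD. A fit to DFT on like steps lowered the energy of the saddle point by three tenths of a kcal/mol.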